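The forecaster thought first of the trifluoromethyl group on the alkene. I set the drawing beside that thought: `CC[C:2]#[N+:9][O-:7].C[C:6](C(F)(F)F)=[CH2:8]>>CC[C:2]1=[N:9][O:7][CH2:8][C@:6]1(C)C(F)(F)F`. Now I read it atom by atom. C2 carries an ethyl group and is drawn with a triple bond to N9. N9 bears the plus charge and O7 the minus charge. C6 carries a methyl group and a trifluoromethyl group. C8 is a bare methylene end, double-bonded to C6. Two bonds form: C2-C6 and O7-C8. C6-C8 drops to a single bond. In the drawn product C2 and N9 share a double bond, and the ring has five atoms: C2, N9, O7, C8 and C6. I am sure of that much.

As drawn, from left to right, this step is a 1,3-dipolar cycloaddition of a nitrile oxide to an alkene.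

Partner A is `CC[C:2]#[N+:9][O-:7]`, which bears C2, O7 and N9, and partner B is `[CH2:8]=[C:6](C)C(F)(F)F`, which bears C6 and C8.

Now I follow the forecaster, one step at a time. The forecaster reasoned that the trifluoromethyl group would leave the alkene electron-poor. It expected the occupied orbital of the dipole to meet the empty orbital of the alkene. It expected that empty orbital to sit mainly on C8. The forecaster expected O7-C8 to be the shorter forming bond at the transition state. It expected C2-C6 to be the longer one, since C6 carried two groups that should keep C2 away. Then the height. The forecaster assumed a moderate intrinsic cost for the addition. It reasoned that bringing two molecules together would add an entropy penalty. It thought the carbon with four substituents in the making would push the barrier up further. It expected better orbital matching to give part of that back. Last, the look of the transition state. The forecaster pictured forming bonds still long and far from their final values. It reasoned that a strongly exergonic step would have an early transition state.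

I leave the forecast there and turn to the saddle point. The optimised structure has a single imaginary frequency of 405i cm-1. The path has a single stage. The reacting atoms form a ring of five atoms at this point.

I take the bond to C6 now. The calculation has C2-C6 at 2.26 Å at the transition state. The forecast of 2.40 Å for C2-C6 turned out 0.14 Å too long, which counts as a hit.

Then the bond to oxygen. The same structure holds O7-C8 at 2.19 Å. The forecast of 2.12 Å for O7-C8 turned out 0.07 Å too short, which counts as a hit.

Where do these two bonds finish? The product structure has C2-C6 at 1.53 Å at the product end of the path and O7-C8 at 1.43 Å.

Lengths alone leave me short of a picture of the electrons, so I want charges and bond orders too. The charges are IAO charges and the bond orders are of Wiberg's kind, in the IAO basis, at B3LYP-D3(BJ)/def2-SVP. I start with oxygen. O7 comes in with a charge of -0.39 e on O7 at the reactant end of the path, and next comes a charge of -0.30 e on O7 at the transition state. C2 comes in with a charge of -0.01 e on C2 at the reactant end of the path, and next comes a charge of 0.03 e on C2 at the transition state.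

Now the new bonds. I read a C2-C6 bond order of 0.28 and an O7-C8 bond order of 0.28. The bonds already present carry their own figures: the saddle point has a C2-N9 bond order of 2.12, a C6-C8 bond order of 1.58 and an N9-O7 bond order of 1.39. The two forming bonds have made 30% of their change in bond order on average. At the transition state, C2-C6 and O7-C8 are about equally far along.

Where on the path does this transition state sit? The blind forecast that the transition state would be early holds: the transition state is early.

One question remains, and it is the cost. Unless something else is named, barriers are counted from the separated molecules and given in free energy (low modes after Grimme, 1 atm), in the gas phase, at ωB97M-V/def2-TZVP//B3LYP-D3(BJ)/def2-SVP. I begin with the two partners apart from each other. The electronic distortion energy of partner B at B3LYP-D3(BJ)/def2-SVP in the gas phase, 8.2 kcal/mol, is smaller than that of partner A, 19.1 kcal/mol. Against that stands an electronic interaction energy of -17.9 kcal/mol between the two distorted partners at the transition state at B3LYP-D3(BJ)/def2-SVP in the gas phase. The electronic picture comes next, with a barrier that comes to 9.3 kcal/mol above the separated molecules, in electronic energy at B3LYP-D3(BJ)/def2-SVP in the gas phase. Free energy is the quantity I want for the final answer, and I look at it across the functionals. On the geometries optimised at B3LYP-D3(BJ)/def2-SVP, the saddle point's and those of the minima on both sides, the barrier in free energy (low modes after Grimme, 1 atm) above the separated molecules in the gas phase comes to 23.7 kcal/mol at B3LYP-D3(BJ)/def2-SVP, 31.6 kcal/mol at M06-2X/def2-TZVP, 29.2 kcal/mol at ωB97X-D/6-311+G(d,p), 31.3 kcal/mol at ωB97X-D/def2-TZVP and 28.5 kcal/mol at ωB97M-V/def2-TZVP. The blind forecast of 22.0 kcal/mol for the barrier in free energy (low modes after Grimme, 1 atm) above the separated molecules at ωB97M-V/def2-TZVP//B3LYP-D3(BJ)/def2-SVP in the gas phase turned out 6.5 kcal/mol too low.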